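`FC(F)(F)[C:4]1=[CH:8][C@H:1](c2ncco2)[O:9]1>>FC(F)(F)[C:4](/[CH:8]=[CH:1]/c1ncco1)=[O:9]`

`C[Si](C)(C)[C@H:1]1[CH:8]=[C:4](C(F)(F)F)[O:9]1>>C[Si](C)(C)/[CH:1]=[CH:8]/[C:4](C(F)(F)F)=[O:9]`

As drawn, from left to right, either reaction is a four-electron ring opening of a 2H-oxete.

One swap separates the two structures: the group on C1 is an oxazol-2-yl ring in the oxazol-2-yl member and a trimethylsilyl group in the trimethylsilyl member. Everything else is shared. Each reactant is a four-membered ring of C1, C8, C4 and O9, so three carbons and one oxygen. C1 is a stereocentre carrying a hydrogen and the varied group; C8 carries a hydrogen and is double-bonded to C4; C4 carries a trifluoromethyl group and is bonded to O9. The oxazol-2-yl group is a five-membered ring holding oxygen and nitrogen, attached through the carbon between them. The trimethylsilyl group is attached through silicon, which bears three methyl groups. Either way the varied group sits directly on a reacting atom: C1 is one end of the bond that breaks. The bond changes read the same for both reactions. O9-C1 breaks. O9-C4 rises to a double bond, C8-C1 rises to a double bond, and C4-C8 drops to a single bond. Each product is an open-chain ketone: C4 is the carbonyl carbon, holding the trifluoromethyl group, and C8-C1 is a trans double bond ending in the varied group.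

The level and the medium stay the same throughout: B3LYP-D3(BJ)/def2-SVP, in the gas phase; gaps of 1.0 kcal/mol or less are left uncalled; both kinds of energy rest on the geometries computed at B3LYP-D3(BJ)/def2-SVP, and the harmonic frequencies are computed there too; both members' barriers are counted from the reactant at its lowest located minimum; for the free energies every molecule counts as an ideal gas at 1 atm and 298.15 K.

In electronic energy the barrier is 16.6 kcal/mol for the oxazol-2-yl member and 25.5 kcal/mol for the trimethylsilyl member, a gap of 8.9 kcal/mol with the oxazol-2-yl member as the lower.

The oxazol-2-yl member comes to a barrier of 15.5 kcal/mol in free energy, the trimethylsilyl member to one of 22.9 kcal/mol; the gap is 7.4 kcal/mol, and the lower barrier is the oxazol-2-yl member's.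

Between electronic energy and free energy the two barriers move by -1.1 kcal/mol (the oxazol-2-yl member) and -2.6 kcal/mol (the trimethylsilyl member); the gap between the two, counted as the trimethylsilyl member's barrier less the oxazol-2-yl member's, changes from +8.9 kcal/mol to +7.4 kcal/mol, by 1.5 kcal/mol.

For the 368 pairs counted in this class, which 264 reactions make up, barriers move by 1.9 kcal/mol in the median, gaps by 0.4 kcal/mol, each taken without its sign; in eight of ten pairs the gap moves by 1.0 kcal/mol at most; of the 296 pairs whose gap is called in electronic energy, the order in free energy is the same in 282, the reverse in none and too close to call in 14; the count takes in this pair too.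

With a further pair of the class in view, the gap in free energy is estimated as the gap in electronic energy, plus or minus 1.0 kcal/mol in eight cases of ten; against a gap's 0.4 kcal/mol, a barrier's own median move is 1.9 kcal/mol: twice as much or more; what is counted is what the change of the kind of energy does to a pair's gap, not the error of the harmonic treatment.

This pair's gap moves by 1.5 kcal/mol, beyond the allowance of 1.0 kcal/mol; the oxazol-2-yl member has the lower barrier in electronic energy and in free energy alike: the order holds.

How often such an estimate holds was counted on some computed cases of the class; for further cases it may hold less often.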